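`C/[CH:7]=[CH:4]/N.N[C:8](=O)[CH3:5]`

The ring of four reacting atoms at the saddle point, C4, C5, C8 and C7, comes from the two molecules of the reaction `C/[CH:7]=[CH:4]/N.N[C:8](=O)[CH3:5]>>C[C@@H:7]([C:8](N)=O)[C@@H:4](N)[CH3:5]`. What changes in this step is this: two carbon-carbon bonds form, a carbon-carbon bond breaks and a carbon-carbon double bond becomes a single bond; the class of this step holds steps that start from two molecules, taken from a public data set and computed anew, that share one pattern of such changes with it. Of a structure only the changing bonds, and which of them have an atom in common, decide on membership; 10 non-hydrogen atoms is the largest member's size. One molecule is a chain of three carbons with its double bond between C7 and C4. C4 bears an amino group and a hydrogen. C7 bears a methyl group and a hydrogen, and the drawing places the amino group and this methyl group trans across the double bond. The other molecule is acetamide. Its carbonyl carbon C8 bears the oxygen, an amino group and the methyl carbon C5, and C5 carries three hydrogens. In the step, C5-C8 breaks. C5-C4 forms and C8-C7 forms, and C4-C7 drops to a single bond. The product is an open chain in which C4 now bears the amino group, a hydrogen and the methyl carbon C5, while C7 bears its methyl group, a hydrogen and the amide carbon C8. C4 and C7 are both stereocentres in the product, each with the configuration as drawn. The two barriers told here count from the separated molecules; in this class two molecules meet at the saddle point; all at B3LYP-D3(BJ)/def2-SVP in the gas phase, the geometries and harmonic frequencies too. Zero-point energy is what a molecule's vibrations keep at absolute zero; a barrier takes in its change from starting point to saddle point. +1.1 kcal/mol: that is the correction of this step, whose barrier is 67.4 kcal/mol in electronic energy and 68.5 kcal/mol with zero-point energy. 186 steps counted for the class: a median correction of +0.9 kcal/mol, four in five between +0.1 kcal/mol and +1.5 kcal/mol; this step's correction lies inside that range. To estimate a further step of this class, add 0.9 kcal/mol to its electronic barrier and expect to be within 0.8 kcal/mol, as for at least four in five counted steps. Tried on this step: 67.4 kcal/mol and 0.9 kcal/mol add up to 68.3 kcal/mol; the calculation gives 68.5 kcal/mol: 0.2 kcal/mol off, inside the margin.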